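Let us read this step straight off the drawing. One partner is `O[C:9](O)=[O:2]`: C9 carries two hydroxyl groups and a double bond to O2. The other is `C[N:3]([NH2:1])[CH3:4]`: N3 bears two methyl groups and the amino nitrogen N1, and H4 sits on the methyl carbon C4. On the far side of the arrow you find `C[N:3]=[CH2:4]` and `O[C:9](O)([OH:2])[NH2:1]`.

Which bonds have to change? Follow the labels round. N1-C9 forms, and H4-O2 forms. C4-H4 breaks, and N3-N1 breaks. C9-O2 drops to a single bond, and C4-N3 rises to a double bond. The amino group leaves N3 for C9, the hydrogen leaves C4 for O2, and an imine remains next to a carbon with three hydroxyl groups and one amino group.

What shape does the saddle point take? Count the reacting atoms: N1, C9, O2, H4, C4, N3. At the saddle point they form a ring of six atoms.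

How high is the barrier of such a step, and what does the number depend on? Here you need a convention, and it is said only once: the level is B3LYP-D3(BJ)/def2-SVP in the gas phase and the energies are given in electronic energy, unless something else is named; a barrier is counted from the separated molecules. The saddle point and the minima on both sides were optimised at that level, and each of the other levels is a single point on those structures.

Start with the geometry's own level. There the step has a barrier in electronic energy above the separated molecules at B3LYP-D3(BJ)/def2-SVP in the gas phase that comes to 50.7 kcal/mol. Between the two sides of the arrow lies a reaction energy in electronic energy between the separate, relaxed molecules of the two sides at B3LYP-D3(BJ)/def2-SVP in the gas phase that comes to 2.9 kcal/mol.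

What happens when you leave the dispersion term out and keep everything else? You get a barrier in electronic energy above the separated molecules at B3LYP/def2-SVP//B3LYP-D3(BJ)/def2-SVP in the gas phase that comes to 56.1 kcal/mol. As a shift, at B3LYP-D3(BJ)/def2-SVP, in electronic energy, the D3(BJ) dispersion term lowers the barrier, counted from the separated molecules, by 5.4 kcal/mol. The two sides are then separated by a reaction energy in electronic energy between the separate, relaxed molecules of the two sides at B3LYP/def2-SVP//B3LYP-D3(BJ)/def2-SVP in the gas phase that comes to 2.6 kcal/mol.

Now change level altogether. The next single points yield a barrier in electronic energy above the separated molecules at M06-2X/def2-TZVP//B3LYP-D3(BJ)/def2-SVP in the gas phase that comes to 59.8 kcal/mol. Against the geometry's own level, in electronic energy in the gas phase, the change from B3LYP-D3(BJ)/def2-SVP to M06-2X/def2-TZVP//B3LYP-D3(BJ)/def2-SVP raises the barrier, counted from the separated molecules, by 9.2 kcal/mol. And the balance of the step? It is a reaction energy in electronic energy between the separate, relaxed molecules of the two sides at M06-2X/def2-TZVP//B3LYP-D3(BJ)/def2-SVP in the gas phase that comes to -1.2 kcal/mol.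

One level is left. For the balance of the step it returns a reaction energy in electronic energy between the separate, relaxed molecules of the two sides at ωB97M-V/def2-TZVP//B3LYP-D3(BJ)/def2-SVP in the gas phase that comes to -0.6 kcal/mol. For the climb to the saddle point you read a barrier in electronic energy above the separated molecules at ωB97M-V/def2-TZVP//B3LYP-D3(BJ)/def2-SVP in the gas phase that comes to 58.7 kcal/mol. How does that stand against the starting value? Here, in electronic energy in the gas phase, the change from B3LYP-D3(BJ)/def2-SVP to ωB97M-V/def2-TZVP//B3LYP-D3(BJ)/def2-SVP raises the barrier, counted from the separated molecules, by 8.0 kcal/mol.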